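`CO[C:7]1=[CH:8][C@@H:1]2[C:10](=O)[O:4][C@H:2]1[C:5](C)=[C:11]2SC`

With C1-C10 and C2-O4 to be broken in `CO[C:7]1=[CH:8][C@@H:1]2[C:10](=O)[O:4][C@H:2]1[C:5](C)=[C:11]2SC>>CO[c:7]1[cH:8][cH:1][c:11](SC)[c:5](C)[cH:2]1.O=[C:10]=[O:4]`, how high is the barrier of this step? The step drawn here, read from left to right, is a retro-Diels-Alder loss of carbon dioxide from the bicyclic adduct of a 2-pyrone and an alkyne. In the adduct, C1 and C2 are the two bridgeheads, each bearing one hydrogen, and three two-atom bridges join them. One bridge is C8 and C7, joined by a double bond: C8 bears a hydrogen and stands on C1, while C7 bears the methoxy group and stands on C2. A second bridge is C11 and C5, also joined by a double bond: C11 bears the methylthio group and stands on C1, while C5 bears the methyl group and stands on C2. The third bridge is the ester link: C10, a carbonyl carbon, stands on C1, and O4 stands on C2. Loss of the two bonds frees this bridge as carbon dioxide, `O=[C:10]=[O:4]`, in which O4-C10 rises to a double bond. The remaining six carbons make up the benzene ring of `CO[c:7]1[cH:8][cH:1][c:11](SC)[c:5](C)[cH:2]1`, where C1 and C2 are ring carbons with one hydrogen each. In that ring, C1-C8, C1-C11, C7-C2 and C2-C5 gain double-bond character, and C8-C7 and C11-C5 lose double-bond character. Measured from the reactant at its lowest located minimum, the two barriers share one level, B3LYP-D3(BJ)/def2-SVP in the gas phase, which also gave geometries and harmonic frequencies; in this class one molecule passes through the saddle point. No vibration is ever at rest; what all of them keep at absolute zero is the zero-point energy, and its change enters the barrier. This step's barrier: 15.1 kcal/mol in electronic energy, 13.5 kcal/mol with zero-point energy; the correction is -1.6 kcal/mol. Over 356 counted steps of the class: a median correction of -1.7 kcal/mol, -1.9 kcal/mol to -1.5 kcal/mol for four in five; this step's correction lies inside that range. Taking 1.7 kcal/mol off the electronic barrier of each of these steps gave the one with zero-point energy to within 0.2 kcal/mol in at least four cases in five: the margin to keep. 15.1 kcal/mol less 1.7 kcal/mol leaves 13.4 kcal/mol; computed: 13.5 kcal/mol; the gap, 0.1 kcal/mol, lies inside the margin.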